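Two bonds have to break in `O=[C:3]1[CH2:1][C:7](c2ccoc2)=[CH:5][CH2:2][O:6]1`: C1-C3 and C2-O6. Neither end of either bond finds a new partner. The remaining changes are changes of order: C1-C7 rises to a double bond, C5-C2 rises to a double bond, O6-C3 rises to a double bond, and C7-C5 drops to a single bond. Read around the ring, the atoms are C3, C1, C7, C5, C2 and O6. The ring therefore falls apart into `O=[C:3]=[O:6]`, which keeps C3 and O6, and the diene `[CH2:2]=[CH:5][C:7](=[CH2:1])c1ccoc1`, which keeps C1, C7, C5 and C2. The furan ring stays on C7, and C1 and C2 become the two methylene ends of the diene.

How high is the saddle point of this fragmentation? Throughout, energies are given in electronic energy at ωB97M-V/def2-TZVP//B3LYP-D3(BJ)/def2-SVP in the gas phase, unless something else is named, and a barrier is counted from the reactant at its lowest located minimum. For the loss of carbon dioxide from this ring, the calculation finds a barrier of 42.4 kcal/mol in electronic energy above the reactant at its lowest located minimum at ωB97M-V/def2-TZVP//B3LYP-D3(BJ)/def2-SVP in the gas phase.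

From where is that climb counted? The reactant is one molecule, so the count starts from that molecule. The path also has a minimum of its own at its reactant end, and this is a second starting point. From that minimum, the step has a barrier of 42.4 kcal/mol in electronic energy above the minimum at the reactant end of the path at ωB97M-V/def2-TZVP//B3LYP-D3(BJ)/def2-SVP in the gas phase.

What do other levels of theory make of the same structures? Keeping the structures of the saddle point and of the minima on both sides as B3LYP-D3(BJ)/def2-SVP gave them, the barrier in electronic energy above the reactant at its lowest located minimum in the gas phase is 37.2 kcal/mol at B3LYP-D3(BJ)/def2-SVP, 44.2 kcal/mol at M06-2X/def2-TZVP, 39.6 kcal/mol at PBE0-D3(BJ)/def2-TZVP and 42.4 kcal/mol at ωB97M-V/def2-TZVP.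

How far does each of the other levels stand from the level that supplied the geometries? For the first pair, set against B3LYP-D3(BJ)/def2-SVP, M06-2X/def2-TZVP//B3LYP-D3(BJ)/def2-SVP raises the barrier, counted from the reactant at its lowest located minimum, by 7.0 kcal/mol, both in electronic energy in the gas phase. For the second pair, set against B3LYP-D3(BJ)/def2-SVP, PBE0-D3(BJ)/def2-TZVP//B3LYP-D3(BJ)/def2-SVP raises the barrier, counted from the reactant at its lowest located minimum, by 2.4 kcal/mol, both in electronic energy in the gas phase.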